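The forecaster thought at once of an ene reaction between `C[CH2:9][C:2]1=[C:6](C)C1` and `[N:3]#[C:7]N`. The forecaster pictured the ring double bond as the ene and the cyano group as the enophile.

What do the drawn structures require? C6 sits in a three-membered ring and carries a methyl group. C2, its neighbour in that ring, carries an ethyl group whose methylene carbon is C9, and H9 is one of the hydrogens on C9. In the other molecule C7 bears an amino group and is joined to N3 by a triple bond. C6-C7 forms. N3-H9 forms. C9-H9 breaks. In the product `[H]/[N:3]=[C:7](/N)[C:6]1(C)C/[C:2]1=[CH:9]/C` the three-membered ring is still there, now with a double bond from C2 out to C9, and C7 has become the carbon of an amidine group, its triple bond to N3 having dropped to a double bond. For naming, partner A is `C[CH2:9][C:2]1=[C:6](C)C1`, which bears C2, H9, C6 and C9, and partner B is `[N:3]#[C:7]N`, which bears N3 and C7.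

How high should the barrier be? The forecaster reasoned that moving the double bond out of the small ring would make the ene partner unusually reactive. The forecaster argued that a cyano group should be a reluctant enophile. It reasoned that the triple bond would be stiff, and that the amino group should make C7 a poorer target for attack. The forecaster judged that the amino group would stabilise the developing amidine toward the product end. The forecaster thought the methyl and ethyl groups should help the ring double bond attack C7. Weighing these against each other, the forecaster expected a barrier that could still be crossed.

Where should the hydrogen be at the top of the barrier? The forecaster expected H9 roughly midway between its two partners, though somewhat closer to C9 than to N3.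

And the look of the transition state? The forecaster reasoned that an energy-releasing reaction would pull the saddle point toward the reactants, while it thought the stiff cyano group should delay the hydrogen shift. The forecaster concluded from these two pulls that the saddle point would be central.

Now the calculation, geometry ahead of energy. The reacting atoms form a ring of six atoms at the transition state, and the path has a single stage. The optimised saddle point has C6-C7 measuring 2.19 Å at the transition state, to be set beside C6-C7 measuring 1.52 Å at the product end of the path.

The breaking bond to hydrogen comes next. It starts with C9-H9 measuring 1.11 Å at the reactant end of the path, and the saddle point shows C9-H9 measuring 1.29 Å at the transition state. The forecast of 1.32 Å for C9-H9 is 0.03 Å longer than the calculated value and counts as a hit.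

The new bond to nitrogen is the other side of the transfer. The computed structure has N3-H9 measuring 1.40 Å, on the way to N3-H9 measuring 1.02 Å at the product end of the path. On this distance, the blind forecast of 1.38 Å for N3-H9 at the transition state is 0.02 Å shorter than the calculated value and counts as a hit.

How much does the climb cost? A word on conventions: what follows is electronic energy at ωB97M-V/def2-TZVP on geometries from B3LYP-D3(BJ)/def2-SVP in the gas phase wherever nothing else is named, with each barrier counted from the complex of the two partners. The path between the two end minima has a reaction energy in electronic energy between the minima at the two ends of the path at ωB97M-V/def2-TZVP//B3LYP-D3(BJ)/def2-SVP in the gas phase that comes to -28.0 kcal/mol. A decomposition is available from the separated molecules: the 31.4 kcal/mol of electronic energy to distort partner A, the 14.0 kcal/mol of electronic energy to distort partner B and the electronic interaction energy of -20.8 kcal/mol between them add up to the barrier of 24.6 kcal/mol in electronic energy above the separated molecules at B3LYP-D3(BJ)/def2-SVP in the gas phase. From the complex, the saddle point stands at a 39.1 kcal/mol barrier in electronic energy above the complex of the two partners at ωB97M-V/def2-TZVP//B3LYP-D3(BJ)/def2-SVP in the gas phase. The blind forecast of 30.0 kcal/mol for the barrier in electronic energy above the complex of the two partners at ωB97M-V/def2-TZVP//B3LYP-D3(BJ)/def2-SVP in the gas phase lies 9.1 kcal/mol under the calculated value.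

How far have the bonds come at that point? Here by bond order is meant the Wiberg bond order in the IAO basis, by charge the IAO charge, at B3LYP-D3(BJ)/def2-SVP. For the carbon-carbon bond, C6-C7 has covered 33% of the way to its product bond order at the transition state. For the two bonds to hydrogen, N3-H9 has covered 40% of the way to its product bond order, and C9-H9 has covered 47% of the way to its product bond order. Over the set, on average the three forming and breaking bonds stand at 40% of their change in bond order. As to the position of the saddle point along the path, the blind forecast that the transition state would be central holds: the saddle point is central.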